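`COC(=O)Oc1ccc[c:2]([O:4][C:7](SC)=[S:1])c1`

Start with what sits on the reacting atoms in the drawing: C2 is a carbon of a benzene ring, O4 is bonded to it, and C7 hangs on O4 with a double bond to S1 and a single bond to a methylthio group. Both ring neighbours of C2 carry hydrogen. The whole reaction as drawn: `COC(=O)Oc1ccc[c:2]([O:4][C:7](SC)=[S:1])c1>>COC(=O)Oc1ccc[c:2]([S:1][C:7](SC)=[O:4])c1`. As drawn, from left to right, this step is a 1,3 shift of an aryl group from oxygen to sulfur in O-aryl thiono compounds.

Reactant in words, `COC(=O)Oc1ccc[c:2]([O:4][C:7](=[S:1])SC)c1`: a benzene ring with two oxygen substituents meta to each other, so one ring carbon bearing hydrogen lies between the two ring carbons that carry them. One of these substituents is O4 on C2. The other is the oxygen of a methyl carbonate group, joined to a carbonyl carbon that also carries a methoxy group. C7 has three neighbours: O4, S1 and the methylthio sulfur. S1 is terminal, bonded to C7 alone, while O4 bridges the ring and C7. The reacting atoms make an open chain in the reactant, running C2, O4, C7, S1, and its two ends, C2 and S1, share no bond.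

Now the changes. C2-O4 breaks and C2-S1 forms, in the same step. At C7, O4-C7 rises to a double bond and C7-S1 drops to a single bond. In the product, `COC(=O)Oc1ccc[c:2]([S:1][C:7](=[O:4])SC)c1`, C2 bears S1, S1 bridges C2 and C7, and O4 is terminal, bonded to C7 alone.

In this class one molecule passes through the saddle point; its barriers here are measured from the reactant at its lowest located minimum, at B3LYP-D3(BJ)/def2-SVP, on that level's own geometries and harmonic frequencies, the gas ideal at 1 atm, 298.15 K. Zero-point energy, thermal enthalpy and entropy all change on the way up; the first two changes, and minus the temperature times the third, make the electronic barrier a free energy of activation. The electronic barrier of this step, 40.3 kcal/mol, becomes 39.7 kcal/mol in free energy: the correction amounts to -0.6 kcal/mol. In the 253 steps counted for this class the median correction is -1.1 kcal/mol, four in five from -1.8 kcal/mol to -0.4 kcal/mol; this step's correction lies inside that range. For a further step of the class: its electronic barrier less 1.1 kcal/mol, margin 0.7 kcal/mol: enough in at least four of five counted steps. Here: 39.2 kcal/mol with the median correction, 39.7 kcal/mol by the calculation: 0.5 kcal/mol apart, inside the margin.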